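`CS[C:7](=[S:9])[O:3][C:1](C)(C)[CH2:6]COC(C)=O>>CS[C:7]([SH:9])=[O:3].CC(=O)OC[CH:6]=[C:1](C)C`

`CS[C:7](=[S:9])[O:3][C:1](C)(C)[CH2:6]c1ccco1>>CS[C:7]([SH:9])=[O:3].C[C:1](C)=[CH:6]c1ccco1`

One class holds both reactions shown: taken from left to right as drawn, either one is a Chugaev elimination.

The single change between the two structures is the group on C6: an acetoxymethyl group in the acetoxymethyl member, a 2-furyl group in the 2-furyl member. On the left-hand side of each reaction stands one molecule. In it, C7 carries a sulfur with a methyl group, a double bond to S9 and a single bond to O3. O3 links C7 to C1, a carbon with two methyl groups, and C1 is bonded to C6, which carries H6. On the right-hand side stand two molecules: one holding C7, O3, S9 and H6, alike for both members, and an alkene holding C1, C6 and the changed group. H6-S9 forms, while H6-C6 and C1-O3 break. C6-C1 rises to a double bond, O3-C7 rises to a double bond, and C7-S9 drops to a single bond. The changed group sits directly on C6, an atom whose bonds change, on both sides. On the left-hand side it shares C6 with H6, next to C1; on the right-hand side it stands on the alkene carbon C6. The acetoxymethyl group is attached through its methylene carbon, the 2-furyl group through a ring carbon.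

Lower means more negative or less positive, and a lower member is named only where the two differ by more than 1.0 kcal/mol; structures are not part of the comparison: reactants and products are those of B3LYP-D3(BJ)/def2-SVP, and so are the harmonic frequencies; the level B3LYP-D3(BJ)/def2-SVP and the gas phase are common to the four reaction energies; right-hand side less left-hand side, taken between the separate, relaxed molecules of the two sides: that is either member's reaction energy; each free energy is that of ideal gases at 1 atm and 298.15 K; both reactions split one molecule into two; the entropy gained with the new free motion enters only the free energy, with a minus sign.

The reaction energies in electronic energy are 15.9 kcal/mol (the acetoxymethyl member) and 11.1 kcal/mol (the 2-furyl member): the 2-furyl member is lower in reaction energy by 4.8 kcal/mol.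

In free energy the reaction energy of the acetoxymethyl member is -4.4 kcal/mol and that of the 2-furyl member -7.5 kcal/mol: the 2-furyl member is lower in reaction energy by 3.1 kcal/mol.

The difference, the 2-furyl member's reaction energy less the acetoxymethyl member's, is what a formal exchange would cost or give: the 2-furyl member's reaction forwards together with the acetoxymethyl member's backwards.

Between electronic energy and free energy the shifts in reaction energy are -20.3 kcal/mol for the acetoxymethyl member, -18.6 kcal/mol for the 2-furyl member; the difference reads -4.8 kcal/mol in electronic energy and -3.1 kcal/mol in free energy and so changes by 1.7 kcal/mol.

For this class the count runs over 75 pairs, which draw on 92 reactions: a pair's difference changes by a median of 0.6 kcal/mol, against 18.4 kcal/mol for a reaction energy alone, both as sizes; in eight pairs out of ten the change is 0.9 kcal/mol or less; a lower member can be named in electronic energy in 61 pairs: in free energy the same member is lower in 57, the other in none, and the call is too close in 4; that count includes this pair.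

Looking ahead to the next pair of this class, estimate the difference in free energy by the one in electronic energy; eight times out of ten the two lie within 0.9 kcal/mol; of the 61 ranked pairs the ranking survives in 57; one reaction energy alone shifts by 18.4 kcal/mol in the median, at least double the 0.6 kcal/mol of a difference; whether the harmonic treatment is right in itself, these counts do not say.

Held against that rule, this pair's difference changes by 1.7 kcal/mol, outside the rule's 0.9 kcal/mol; and the 2-furyl member keeps the lower reaction energy from electronic energy to free energy.

How often such an estimate holds was counted on some computed cases of the class; for further cases it may hold less often.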